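Notes to self on this step. Start at the reactant end of the path, before any bond has started to change, with the two molecules still separate. The whole step, with labels on the reacting atoms: `[CH:2]#[N+:6][CH2-:4].CN(C)C(=O)[C:5](C)=[CH2:3]>>CN(C)C(=O)[C@@:5]1(C)[CH:2]=[N:6][CH2:4][CH2:3]1`. The step drawn here, read from left to right, is a 1,3-dipolar cycloaddition of a nitrile ylide to an alkene.

The ylide is `[CH:2]#[N+:6][CH2-:4]`, a chain of three heavy atoms. C2 is one terminal carbon; it carries one hydrogen and is joined to N6 by a triple bond. N6 sits in the middle and has the formal plus charge. C4 is the other terminal carbon, a methylene with the formal minus charge. The ylide bears hydrogens and nothing else: one on C2, two on C4.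

The alkene is `CN(C)C(=O)[C:5](C)=[CH2:3]`. C3 is its methylene end, with two hydrogens and no other group. C5 is the other alkene carbon and carries both substituents: a methyl group and the dimethylamide group, attached through its carbonyl carbon.

Now pair the ends. C2, the ylide carbon with one hydrogen, goes to C5, the alkene carbon with the two groups. C4 goes to C3, so methylene meets methylene. Two bonds form: C2-C5 and C4-C3. No bond breaks outright. C5-C3 drops to a single bond. N6-C4 is drawn single on both sides of the arrow. The formal charges on N6 and C4 are gone in the product, and C2 is drawn doubly bonded to N6.

The product is `CN(C)C(=O)[C@@:5]1(C)[CH:2]=[N:6][CH2:4][CH2:3]1`, with a ring of five atoms. Walk round it: C5 to C2, C2 to N6 by the double bond, N6 to C4, C4 to C3, and C3 back to C5. C2 keeps its one hydrogen, and C4 and C3 are both ring methylenes. C5 now has four carbon neighbours: C2, C3, the methyl carbon and the carbonyl carbon of the dimethylamide group. It is drawn with a defined configuration. The methyl and dimethylamide groups stay on C5 from one end of the step to the other.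

A bond's progress is the share made of its change in Wiberg bond order from end to end of the path; the energies, electronic, in the gas phase, at B3LYP-D3(BJ)/def2-SVP, count from the complex of the two partners. The step has a barrier of 12.0 kcal/mol and a reaction energy of -59.9 kcal/mol. The saddle point has C2-C5 at 2.32 Å (bond order 0.24) and C4-C3 at 2.54 Å (bond order 0.24). The 166 steps of its class, computed alike, have a median of 23% for how far the two forming bonds have come at the saddle point, and eight of ten lie between 17% and 27%; here it is 24% on the mean: this step lies inside that span. Halved at the median of their reaction energies, -61.9 kcal/mol, these steps show a median of 22% at the saddle points of the more downhill half and of 24% in the other half: in this class the bonds have come less far at the saddle points of the more downhill steps; this step is of the less downhill half. From class to class: of the 87 classes computed alike, the third whose median reaction energies are the most downhill (-107.9 kcal/mol to -31.5 kcal/mol) has its classes' saddle points at a median of 27%, the middle third 39%, the third at the uphill end (-9.5 kcal/mol to +39.7 kcal/mol) 51%; this step's class, at -61.9 kcal/mol, is of the first third; for related steps textbooks know this direction, the more downhill the earlier the saddle point, as the Hammond postulate. Eight of ten or more of the steps of this step's class keep within 6 points of its median; allow for as much on a next step of the class; less far the more downhill that next step is. B3LYP-D3(BJ)/def2-SVP puts this step's reaction energy too high: on the same geometries ωB97M-V/def2-TZVP gives -68.9 kcal/mol. At ωB97M-V/def2-TZVP the median reaction energy for this step's class would be about -70 kcal/mol in place of -61.9 kcal/mol.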